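`C#[C:8][C:5](N)(C=C)[C-:1]=[NH2+:4]`

The ethynyl group, an amino group and a vinyl group all sit on C5, right next to C1, in the reaction you have in front of you: `C#[C:8][C:5](N)(C=C)[C-:1]=[NH2+:4]>>C#[C:8]/[C:1]([NH2:4])=[C:5](\N)C=C`. In this step a carbon-carbon bond forms, a carbon-carbon bond breaks, a carbon-carbon single bond becomes a double bond and a carbon-nitrogen double bond becomes a single bond; the steps of its class, steps that start from one molecule, taken from a public data set and computed anew, all share this pattern of bonds between the same elements. The sorting looks at the changing bonds and at which of them share an atom, at nothing beyond in the molecule; the members hold up to 10 non-hydrogen atoms. What is the reactant, then? It is the single molecule `C#[C:8][C:5](N)([C-:1]=[NH2+:4])C=C`, and its C5 bears four groups: the ethynyl group through C8, the amino group, the vinyl group and C1. C1 carries no hydrogen and a formal negative charge, and it is joined by a double bond to N4, which bears two hydrogens and a formal positive charge. Which bonds change, and between which atoms? The ethynyl group passes from C5 to C1: the C5-C8 bond breaks and the C1-C8 bond forms. The C1-N4 bond drops to a single bond, and the C5-C1 bond rises to a double bond. And the reacting atoms at the saddle point? There C1, C5 and C8 form a three-membered ring, and N4 lies outside it. In the product, `C#[C:8]/[C:1]([NH2:4])=[C:5](\N)C=C`, C1 bears the ethynyl group and an amino group with a neutral N4, and no formal charge remains. Both barriers are electronic energies in the gas phase, counted from the minimum at the reactant end of the path, on geometries from B3LYP-D3(BJ)/def2-SVP. +2.8 kcal/mol: by so much this step's barrier moves from M06-2X/def2-TZVP, 23.9 kcal/mol, to ωB97M-V/def2-TZVP, 26.7 kcal/mol. Eight of ten of the 137 steps of its class computed alike show a move between +1.2 kcal/mol and +2.8 kcal/mol, with a median of +2.1 kcal/mol: this step lies at the upper edge of that span. What carries over to a next step computed alike is the barrier at M06-2X/def2-TZVP plus the class's median, with an allowance of 0.9 kcal/mol, as an estimate of the barrier at ωB97M-V/def2-TZVP: it held in eight of ten or more of these steps. Left as it stands, this step's 23.9 kcal/mol at M06-2X/def2-TZVP lies 2.8 kcal/mol from its barrier at ωB97M-V/def2-TZVP; once the median is added the distance is 0.7 kcal/mol (the sum: 26.0 kcal/mol): within the allowance. This step belongs to the 137 steps counted.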